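`CCC[N:5]1[C:9](=[O:2])[C:1](=[O:4])[CH:7]=[C:3]1c1ccccc1`

A propyl group sits on N5 and a phenyl group on C3, C7 carries a single hydrogen, and the two carbonyl groups of the ring, C9 with O2 and C1 with O4, stand next to each other. The step as drawn is `CCC[N:5]1[C:9](=[O:2])[C:1](=[O:4])[CH:7]=[C:3]1c1ccccc1>>CCC/[N:5]=[C:3](\c1ccccc1)[CH:7]=[C:1]=[O:4].[C-:9]#[O+:2]`. As drawn, from left to right, this step is a loss of carbon monoxide from a pyrrole-2,3-dione to an imidoylketene.

The reactant side holds one molecule, `CCC[N:5]1[C:9](=[O:2])[C:1](=[O:4])[CH:7]=[C:3]1c1ccccc1`, a five-membered ring made up of the nitrogen, the two carbonyl carbons and the two carbons of a carbon-carbon double bond. The product side holds two molecules: an open chain, `CCC/[N:5]=[C:3](/[CH:7]=[C:1]=[O:4])c1ccccc1`, and carbon monoxide, `[C-:9]#[O+:2]`. C9 is the amide carbonyl carbon, bound to the nitrogen on one side and to the ketone carbonyl carbon on the other. Two bonds break, N5-C9 and C9-C1, and both belong to this one carbon. The ring is gone on the product side, and C9 ends bound to O2 alone. C9-O2 is a double bond in the ring and is drawn as a triple bond in carbon monoxide. No new bond joins two atoms that were apart in the reactant; what is new in the chain is a matter of bond order. N5-C3 rises to a double bond, and this is the imine end of the chain. C7-C3 drops to a single bond. C1-C7 rises to a double bond, and C7, C1 and O4 now form the ketene end, with C1 doubly bound to both of its neighbours.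

Energies, geometries and harmonic frequencies alike come from B3LYP-D3(BJ)/def2-SVP, gas phase; in this class one molecule becomes two; both reaction energies are differences between the separate, relaxed molecules of the two sides, product side less reactant side; free energies are for ideal gases at 298.15 K, each species at 1 atm. The electronic reaction energy of this step, 42.2 kcal/mol, becomes 24.9 kcal/mol in free energy: the correction amounts to -17.3 kcal/mol. One molecule ends as two, so vibration has turned into free motion: the entropy term alone comes to -13.8 kcal/mol; zero-point energy and thermal enthalpy make up the other -3.5 kcal/mol of the correction. For the 8,144 computed steps of whatever class in which one molecule becomes two, the largest with 24 non-hydrogen atoms, -15.1 kcal/mol is the median correction, and from -17.1 kcal/mol to -13.3 kcal/mol lie four in five; a step of an unknown class can go by this: take 15.1 kcal/mol off its electronic reaction energy, give or take 2.0 kcal/mol. That margin comes from the steps counted, most of which lose a small molecule, and does not hold for every class: many steps that split a molecule take off about 18 kcal/mol. The 226 steps counted for this class have their median correction at -16.5 kcal/mol, and four in five of the corrections lie between -17.0 kcal/mol and -15.8 kcal/mol; this step lies under that range. The class's rule gives a further step's reaction energy in free energy as its electronic reaction energy less 16.5 kcal/mol, give or take 0.7 kcal/mol, that range's farthest reach from its median; the margins told here describe the correction's spread, not the reaction energy's accuracy. On this step, by the count of molecules alone, 42.2 kcal/mol less 15.1 kcal/mol gives 27.1 kcal/mol, 2.2 kcal/mol from the computed 24.9 kcal/mol: outside the count's margin of 2.0 kcal/mol. By the class's rule the estimate is 42.2 kcal/mol less 16.5 kcal/mol, or 25.7 kcal/mol: a gap of 0.8 kcal/mol to the computed 24.9 kcal/mol, outside that rule's margin of 0.7 kcal/mol; the nearer estimate is the class's. B3LYP-D3(BJ)/def2-SVP puts this step's electronic reaction energy too high: on the same geometries ωB97M-V/def2-TZVP gives +31.5 kcal/mol.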